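Here is what is drawn: `[O-:8][C@@](OC)([NH2+:7]CCC)c1c(c(S(=O)(Cl)=O)c2occc2c1OC)O.c1cc[c:1](=[O:10])[nH:2]c1>>[OH:8][C@](OC)(c1c(c2ccoc2c(S(Cl)(=O)=O)c1O)OC)[NH:7]CCC.c1ccc[n:2][c:1]1[OH:10]`. The forecaster thought at once of the two charges in the substrate. The forecaster reasoned that separated charges on neighbouring centres would be very poorly supported, and that the substrate would be a high-lying, shallow species.

Now I read the structures myself. N7 carries a positive charge and O8 a negative one. Both are bonded to the same carbon. In the pyridone, H2 sits on N2 and O10 is double-bonded to C1. In the products, O8 bears the former H2 and O10 bears the former H7. So two bonds form, O8-H2 and H7-O10, and two break, N7-H7 and N2-H2.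

The drawing shows a proton relay through 2-pyridone which converts a zwitterionic tetrahedral adduct into the neutral one.

Back to the forecaster. The forecaster judged the oxide to be an extremely strong base. It reasoned that neutralising both charges should release a great deal of energy. It concluded that the transition state should be early and low. The forecaster pictured H2 moving first, driven by the oxide. It reasoned that O10 would then become much more basic and would pull H7 off the ammonium group. It expected H7 to belong mainly to N7 at the saddle point. The N7-H7 bond should be only modestly stretched. The H7-O10 contact should be short and strong, and it should not yet be a real bond. The forecaster argued that the cost would be mainly a small reorganisation of the cyclic array and the loss of the amide-like pyridone form. It expected a low barrier.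

Enough. Now the energy.

The source of both geometries and energies is OrbMol v2, a neural network potential. Barriers start from the starting minimum, as gas-phase electronic energy, unless said otherwise; at the start of the path the molecules lie together as a single complex.

How high is the climb? The computation finds a 7.4 kcal/mol barrier. The blind forecast of 3.0 kcal/mol for the barrier came out 4.4 kcal/mol too low. Next comes a reaction energy that comes to 2.6 kcal/mol between the two end minima, where the products stay together as one complex. At this level the step is uphill between those minima, so the guess of a large release of energy did not hold. The path began from one initial conformer.

I take H2 now. I write down an N2-H2 distance of 1.03 Å at the start of the path. The saddle point shows an N2-H2 distance of 1.20 Å in the transition state and an O8-H2 distance of 1.30 Å at the saddle. The product has an O8-H2 distance of 1.01 Å at the end of the path.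

I want a second measure for these bonds. Wiberg bond orders come from GFN2-xTB. The saddle point carries an N2-H2 bond order of 0.53 at the transition state and an O8-H2 bond order of 0.35.

Now the bond to H7. I note N7-H7 of length 1.06 Å at the reactant end. The saddle point has N7-H7 at 1.50 Å at the transition state. The forecast of 1.12 Å for N7-H7 was 0.38 Å too short. Its partner in bond order terms is an N7-H7 bond order of 0.22. I set the two departing hydrogens side by side: N7-H7 in the transition state, 1.50 Å, is longer than N2-H2, 1.20 Å. So H7 leads, and the guess that H2 would move first did not hold.

One atom remains, the pyridone oxygen. I record an O10-C1 bond order of 1.24 at the transition state and an H7-O10 bond order of 0.64. The product gives H7-O10 of length 1.00 Å at the end of the path. The saddle point gives H7-O10 measuring 1.07 Å at the transition state. The guess of 1.45 Å for H7-O10 lay 0.38 Å too long. The potential approximates ωB97M-V with def2-TZVPD. The energy of the saddle point was lowered by three tenths of a kcal/mol, to agree with DFT on like steps.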